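`C[C:1]1=[CH:7][C@@H:5]2[C:10](=O)[O:3][C@H:6]1[CH:9]=[C:8]2c1ccc([N+](=O)[O-])cc1`

The reactant is a bicyclic lactone with two bridgehead carbons, C5 and C6, each carrying one hydrogen. Three bridges of two atoms link them. One is C7 and C1, joined by a double bond; one is C8 and C9, also joined by a double bond; the third is the lactone unit of C10 and O3. C10 is the carbonyl carbon of that unit and is bonded to C5, while O3 is the ring oxygen and is bonded to C6. C1 stands next to C6 and bears a methyl group. C8 stands next to C5 and bears a para-nitrophenyl group. C7 and C9 each carry one hydrogen. Any two of the three bridges, with the bridgeheads, make a six-membered ring.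

Drawn with its labels, the reaction is `C[C:1]1=[CH:7][C@@H:5]2[C:10](=O)[O:3][C@H:6]1[CH:9]=[C:8]2c1ccc([N+](=O)[O-])cc1>>C[c:1]1[cH:7][cH:5][c:8](-c2ccc([N+](=O)[O-])cc2)[cH:9][cH:6]1.O=[C:10]=[O:3]`. The step drawn here, read from left to right, is a retro-Diels-Alder loss of carbon dioxide from the bicyclic adduct of a 2-pyrone and an alkyne. Throughout, by bond order is meant the Wiberg bond order in the IAO basis.

Two bonds break, C5-C10 and C6-O3. C10 departs with O3 and the carbonyl oxygen as carbon dioxide, and O3-C10 rises to a double bond. The six carbons C1, C7, C5, C8, C9 and C6 remain as one benzene ring, in which the methyl group on C1 and the nitrophenyl group on C8 stand para to each other. C5-C7, C5-C8, C1-C6 and C6-C9 are drawn single in the reactant, C7-C1 and C8-C9 are drawn double there, and each of these six belongs to the new ring in the product.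

Energies are given in electronic energy at B3LYP-D3(BJ)/def2-SVP in the gas phase, unless something else is named, and a barrier is counted from the minimum at the reactant end of the path. For C5-C10 and C6-O3, at 2% of the stretch of the path in which the bonds change the electronic energy at B3LYP-D3(BJ)/def2-SVP in the gas phase is 4.3 kcal/mol above the minimum at the reactant end of the path, with C5-C10 at 1.56 Å (bond order 0.88), C6-O3 at 1.58 Å (0.81). Where does the transition state lie? The transition state lies at 35% of the stretch of the path in which the bonds change. The calculation finds a barrier in electronic energy above the minimum at the reactant end of the path at B3LYP-D3(BJ)/def2-SVP in the gas phase that comes to 14.1 kcal/mol. Beside it stands a barrier in electronic energy above the minimum at the reactant end of the path at ωB97M-V/def2-TZVP//B3LYP-D3(BJ)/def2-SVP in the gas phase that comes to 18.9 kcal/mol. Back at C5-C10 and C6-O3, at 35% of the stretch of the path in which the bonds change the electronic energy at B3LYP-D3(BJ)/def2-SVP in the gas phase is 14.1 kcal/mol above the minimum at the reactant end of the path, with C5-C10 at 1.72 Å (bond order 0.68), C6-O3 at 1.94 Å (0.45). The point at 35% of that stretch is not the path's end: its energy stands 65.3 kcal/mol above the minimum at the product end of the path. The step as a whole has a -51.2 kcal/mol reaction energy in electronic energy between the minima at the two ends of the path at B3LYP-D3(BJ)/def2-SVP in the gas phase.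

Do C5-C10 and C6-O3 change together or one after the other? Along the path C5-C10 lags behind C6-O3. In terms of the midpoint of each bond's change, C6-O3 is half changed at 35% of the stretch of the path in which the bonds change, and C5-C10 is half changed at 53% of that stretch. How far have the two breaking bonds come at the transition state? The two breaking bonds have made 38% of their change in bond order at the transition state, on average: by that measure (under 40% early, over 60% late) it is early; where it lies on the way, in per cent of the stretch, is another measure.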